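The forecaster could see the two reactants, `C=C(C)N=[C:5]=[O:2]` and `N=[CH2:3]`, the product `[H]/N=[CH:3]\[C:5](=N/C(=C)C)[OH:2]`, and the list of bonds that change. It could see no geometry of the saddle point and no energy. The drawn structures say this much. C3 of the small imine carries H3. C5 is the middle carbon of the isocyanate group, double-bonded to O2 on one side and to nitrogen on the other, and that nitrogen bears the isopropenyl group. In the product C3 is bonded to C5, and the former H3 sits on O2. So C5-C3 forms, O2-H3 forms and C3-H3 breaks, while C5-O2 drops to a single bond. The reacting atoms C3, H3, O2 and C5 make a ring of four at the transition state.

From there the forecaster reasoned toward the barrier. It thought that a four-membered cyclic arrangement would be an unfavourable one electronically. It argued that the bond from C3 to H3 should be strong and hardly acidic, so that nothing would help it to break. The isocyanate was expected to bend away from its linear shape and to give up its cumulated pi stabilisation in doing so. The forecaster judged that the isopropenyl group should matter only slightly, since it pictured that group as remote from the reacting atoms. On the strength of all this the barrier was expected to be high.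

For the geometry, the forecaster assumed a reaction energy close to zero and inferred that the transition state should then be central. It expected H3 to be substantially detached from C3 and to be approaching O2. It reasoned that the small ring would force C3 and C5 close, so that the new carbon-carbon bond should be fairly advanced.

The RGD1 data set reports no path followed from this saddle point at a DFT level; it assigned the saddle point to this reaction with a trained classifier. The saddle point and the energies are the set's: electronic energies at B3LYP-D3/TZVP in the gas phase, each side as the set optimised it, each molecule on its own. Ours, at B3LYP-D3(BJ)/def2-SVP on the set's geometries, are the bond orders (Wiberg, IAO basis) and the IAO charges.

Geometry comes before energy. For the new carbon-carbon bond the optimised saddle point has a C5-C3 distance of 1.61 Å at the transition state, with a bond order of 0.74 for C5-C3. On that distance: the forecast of 1.75 Å for C5-C3 is 0.14 Å longer than the calculated value and counts as a hit. The bond to hydrogen that has to go shows a C3-H3 distance of 1.34 Å and a bond order of 0.43 for C3-H3. The forecast of 1.50 Å for C3-H3 is 0.16 Å longer than the calculated value. On the oxygen side of the hydrogen the calculation finds an O2-H3 distance of 1.43 Å, and the bond order of O2-H3 at the transition state, 0.28, is smaller than that of C5-C3, 0.74. The bond between C5 and O2 has a bond order of 1.41 for C5-O2 at the transition state.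

How far has each bond come, counted as a share of its own change? For the two bonds that form, C5-C3 stands at 75% of its change in bond order, and O2-H3 stands at 33% of its change in bond order. For the one that breaks, C3-H3 stands at 54% of its change in bond order. Set side by side in this one picture, C5-C3 is further along than O2-H3 at the transition state, and at the transition state, C5-C3 is further along than C3-H3. Over the whole set, on average the three forming and breaking bonds stand at 54% of their change in bond order at the transition state. As to where the saddle point stands between the two sides, the blind forecast that the transition state would be central holds: this is a central transition state.

Now the energies. The two sides differ by a -2.8 kcal/mol reaction energy. For the back reaction the data set has a 79.4 kcal/mol reverse barrier above the product. In the forward direction the addition faces a barrier of 76.6 kcal/mol above the separate reactants. Against this number, the blind forecast of 78.0 kcal/mol for the barrier lies 1.4 kcal/mol over the calculated value and counts as a hit.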